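`C[Se@:6](=[O:1])[CH2:2][CH2:9]C(=O)C(F)(F)F`

H9-O1, H9-C9 and C2-Se6 are the bonds to sort out in `C[Se@:6](=[O:1])[CH2:2][CH2:9]C(=O)C(F)(F)F>>C[Se:6][OH:1].O=C(C(F)(F)F)[CH:9]=[CH2:2]`. As drawn, from left to right, this step is a selenoxide syn elimination.

The starting material is one open-chain molecule, `C[Se@:6](=[O:1])[CH2:2][CH2:9]C(=O)C(F)(F)F`, with no ring in it. Se6 carries three groups: a methyl group, the oxygen O1 on a double bond, and the methylene carbon C2. The selenium is drawn as a stereocentre. C2 carries two hydrogens and links Se6 to C9. C9 is a methylene carbon too: it carries H9, a second hydrogen, and the carbonyl carbon of a ketone. The other side of that ketone bears a trifluoromethyl group. O1 and H9 are linked through Se6, C2 and C9.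

One bond forms in this step, H9-O1, and two break, H9-C9 and C2-Se6. C9-C2 rises to a double bond, and Se6-O1 drops to a single bond. At the saddle point, the reacting atoms H9, O1, Se6, C2 and C9 form a ring of five atoms. No bond of the ketone or of the trifluoromethyl group is on the list of changes.

One molecule gives two. In `C[Se:6][OH:1]`, Se6 now bears only the methyl group and O1, and O1 bears the former H9. In `[CH2:2]=[CH:9]C(=O)C(F)(F)F`, the new double bond joins C9 to C2, leaving C2 with its two hydrogens as the end of the chain and C9 with one hydrogen and the ketone.

Barriers from the reactant at its lowest located minimum, in electronic energy, in the gas phase, on geometries optimised at B3LYP-D3(BJ)/def2-SVP. This step's barrier is 14.5 kcal/mol at B3LYP-D3(BJ)/def2-SVP and 19.2 kcal/mol at ωB97M-V/def2-TZVP: it moves by +4.7 kcal/mol. For that change the class's median is +7.7 kcal/mol over 62 steps computed alike; eight of ten lie between +6.2 kcal/mol and +9.2 kcal/mol; this step lies under the lower end of that span. For a next step of this class computed alike: add the class's median to the barrier at B3LYP-D3(BJ)/def2-SVP and allow for 1.5 kcal/mol: in eight of ten or more of these steps the sum lay that near the barrier at ωB97M-V/def2-TZVP. For this step the sum is 22.2 kcal/mol and the barrier at ωB97M-V/def2-TZVP 19.2 kcal/mol: 3.0 kcal/mol apart, outside the allowance; with nothing added the two barriers lie 4.7 kcal/mol apart; this step is itself among the 62 steps counted.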